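How high is the barrier for this step, how long are the new bonds at the transition state, and how far along is that transition state?

The forecaster could see the structures, the bonds that change, the level, the medium and what was asked; it could see no number of the calculation. Look at the step as drawn: `CS(=O)(=O)[N:3]=[N+:1]=[N-:9].COC(=O)C[C:5]#[CH:2]>>COC(=O)C[c:5]1[n:9][n:1][n:3](S(C)(=O)=O)[cH:2]1`. As drawn, from left to right, this step is a 1,3-dipolar cycloaddition of an azide to an alkyne. Partner A is `CS(=O)(=O)[N:3]=[N+:1]=[N-:9]`, which bears N1, N3 and N9, and partner B is `[CH:2]#[C:5]CC(=O)OC`, which bears C2 and C5. The methylsulfonyl group stands on N3. The methylene end with the ester group stands on C5, and C2 bears one hydrogen. Two bonds form, N3-C2 and N9-C5. The product holds a five-membered ring.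

Now take the forecaster's reasoning, one thought at a time. The forecaster reasoned that the sulfonyl group would pull electron density out of the azide and lower its empty orbital. It thought that this would make the dipole more electrophilic than a simple alkyl azide. The forecaster judged the ester group to be insulated from the triple bond by a saturated carbon, and it expected the alkyne to stay close to neutral. The forecaster expected a barrier below that of unactivated azide-alkyne additions.

For the geometry, the forecaster pictured partner A as the acceptor and partner B as the donor, and it expected the bonding to be uneven. It reasoned that C2 would carry the larger coefficient in the filled alkyne orbital and, mistakenly, that N3 would carry the larger coefficient in the empty azide orbital; in an azide that coefficient is larger on the terminal nitrogen, here N9. The forecaster expected N3-C2 to be the shorter of the two new bonds at the transition state, with N9-C5 the longer. The forecaster judged both bonds to stand short of formed yet past mere contact, and it concluded that the transition state would lie centrally along the path.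

Now to the calculation. The saddle point carries a single imaginary frequency of 405i cm-1, and the path runs in one stage. The optimised structure has N3-C2 measuring 2.18 Å at the transition state. The forecast of 2.15 Å for N3-C2 turned out 0.03 Å too short, which counts as a hit. Across the forming ring, the same structure has N9-C5 measuring 2.20 Å. The forecast of 2.30 Å for N9-C5 turned out 0.10 Å too long, which counts as a hit. The path ends with N3-C2 measuring 1.36 Å at the product end of the path and N9-C5 measuring 1.37 Å.

How far have these bonds come? Here the charges are IAO charges and the bond orders are of Wiberg's kind, in the IAO basis, at B3LYP-D3(BJ)/def2-SVP. The calculation assigns an N3-C2 bond order of 0.28 at the transition state and an N9-C5 bond order of 0.29. N3-C2 and N9-C5 are about equally far along at the transition state, and the two forming bonds have made 22% of their change in bond order on average at the transition state. The blind forecast that the transition state would be central does not hold: the transition state is early.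

Turning to energy, energies are given in electronic energy at ωB97M-V/def2-TZVP//B3LYP-D3(BJ)/def2-SVP in the gas phase and a barrier is counted from the separated molecules, unless something else is named. Over the whole step the calculation has a reaction energy of -69.0 kcal/mol at ωB97M-V/def2-TZVP//B3LYP-D3(BJ)/def2-SVP in the gas phase, in electronic energy, between the separate, relaxed molecules of the two sides. Distortion is the next question, and the electronic distortion energy of partner A at B3LYP-D3(BJ)/def2-SVP in the gas phase, 22.2 kcal/mol, is larger than that of partner B, 7.4 kcal/mol. The 22.2 kcal/mol of electronic energy to distort partner A, the 7.4 kcal/mol of electronic energy to distort partner B and the electronic interaction energy of -15.8 kcal/mol between them add up to the barrier of 13.8 kcal/mol in electronic energy above the separated molecules at B3LYP-D3(BJ)/def2-SVP in the gas phase. Now the height itself. Level after level on the same structures (the saddle point and the minima on both sides, from B3LYP-D3(BJ)/def2-SVP), the barrier in electronic energy above the separated molecules in the gas phase reads 13.8 kcal/mol at B3LYP-D3(BJ)/def2-SVP, 18.3 kcal/mol at B3LYP/6-31G(d), 16.9 kcal/mol at PBE0-D3(BJ)/def2-TZVP, 22.0 kcal/mol at ωB97X-D/def2-TZVP and 19.7 kcal/mol at ωB97M-V/def2-TZVP. The blind forecast of 15.5 kcal/mol for the barrier in electronic energy above the separated molecules at ωB97M-V/def2-TZVP//B3LYP-D3(BJ)/def2-SVP in the gas phase turned out 4.2 kcal/mol too low.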